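`c1ccc([C:6]#[N+:7][S-:4])cc1.C[C:8]#[C:9]C1OCCO1`

Two bonds have to be made, C6-C9 and S4-C8, and the drawing marks none as broken: `c1ccc([C:6]#[N+:7][S-:4])cc1.C[C:8]#[C:9]C1OCCO1>>C[c:8]1[s:4][n:7][c:6](-c2ccccc2)[c:9]1C1OCCO1`. Read from the left, a phenyl group stands on C6, C6 is triply bonded to N7, and N7 carries S4; the formal charges are positive on N7 and negative on S4. In the other partner, C8 bears a methyl group, C9 bears a ring with two oxygen atoms, and these two carbons share a triple bond. C6-N7 and C9-C8 are both drawn triple on the left and stand in a ring on the right. S4, N7, C6, C9 and C8 all belong to the new ring of the product. As drawn, from left to right, this step is a 1,3-dipolar cycloaddition of a nitrile sulfide to an alkyne.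

Before anyone quotes a barrier for this step, what has to be known? From which starting point is it counted? Does the number stay put when the level of theory changes? What does a surrounding medium do to it? And where does the step end?

A number needs its terms fixed. Here, energies are given in electronic energy at ωB97M-V/def2-TZVP//B3LYP-D3(BJ)/def2-SVP in the gas phase and a barrier is counted from the separated molecules, unless something else is named. The calculation assigns the saddle point an 11.0 kcal/mol barrier in electronic energy above the separated molecules at ωB97M-V/def2-TZVP//B3LYP-D3(BJ)/def2-SVP in the gas phase.

Is that the barrier, then? It is one of several correct answers. Two molecules offer two references: the separated pair is one, and the complex at the reactant end of the path is the other. Above that complex, the same saddle point carries a 21.2 kcal/mol barrier in electronic energy above the complex of the two partners at ωB97M-V/def2-TZVP//B3LYP-D3(BJ)/def2-SVP in the gas phase.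

How far apart do the two starting points lie on the level that made the geometries? Counted from the complex of the two partners the barrier in electronic energy at B3LYP-D3(BJ)/def2-SVP in the gas phase is 13.5 kcal/mol higher than counted from the separated molecules. Keep basis-set superposition in mind: with a double-zeta basis, partners that sit close use each other's basis functions, so the complex and the saddle point both come out a few kcal/mol too low relative to the separated molecules.

Now keep the structures and the separated molecules as the reference, and change the method alone. On the geometries optimised at B3LYP-D3(BJ)/def2-SVP, the saddle point's and those of the minima on both sides, the barrier in electronic energy above the separated molecules in the gas phase comes to 6.5 kcal/mol at B3LYP-D3(BJ)/def2-SVP, 9.3 kcal/mol at PBE0-D3(BJ)/def2-TZVP, 13.8 kcal/mol at ωB97X-D/def2-TZVP and 11.0 kcal/mol at ωB97M-V/def2-TZVP.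

What does each method shift, measured against the one that made the geometries? Set against B3LYP-D3(BJ)/def2-SVP, PBE0-D3(BJ)/def2-TZVP//B3LYP-D3(BJ)/def2-SVP raises the barrier, counted from the separated molecules, by 2.8 kcal/mol; both barriers are in electronic energy in the gas phase. Set against B3LYP-D3(BJ)/def2-SVP, ωB97X-D/def2-TZVP//B3LYP-D3(BJ)/def2-SVP raises the barrier, counted from the separated molecules, by 7.3 kcal/mol; both barriers are in electronic energy in the gas phase.

A sceptic also asks about the surroundings, and the calculation has four continuum settings to answer with, two for each of two solvents. At B3LYP-D3(BJ)/def2-SVP, in electronic energy, a conductor-like polarizable continuum model of acetonitrile in place of the gas phase raises the barrier, counted from the separated molecules, by 3.7 kcal/mol, and at B3LYP-D3(BJ)/def2-SVP, in electronic energy, the SMD (solvation model based on density) continuum model of acetonitrile in place of the gas phase raises the barrier, counted from the separated molecules, by 4.8 kcal/mol. For the second solvent, at B3LYP-D3(BJ)/def2-SVP, in electronic energy, a conductor-like polarizable continuum model of toluene in place of the gas phase raises the barrier, counted from the separated molecules, by 1.9 kcal/mol, and at B3LYP-D3(BJ)/def2-SVP, in electronic energy, the SMD (solvation model based on density) continuum model of toluene in place of the gas phase raises the barrier, counted from the separated molecules, by 3.7 kcal/mol.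

That leaves the other end of the path, where the new ring stands. The step ends with a -66.0 kcal/mol reaction energy in electronic energy between the minima at the two ends of the path at B3LYP-D3(BJ)/def2-SVP in the gas phase. It shows a -75.3 kcal/mol reaction energy in electronic energy between the minima at the two ends of the path at ωB97M-V/def2-TZVP//B3LYP-D3(BJ)/def2-SVP in the gas phase.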